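Notes to self on this one. The forecaster could see the structures, the bonds that change, the level and the medium. It could see none of the calculation's numbers, so no barrier, no length and no bond order. All of that has to come from reading the molecule, so I start there too.

The step, with labels: `CNC(=O)/[CH:9]=[CH:1]/[CH:7]=[CH:4]/COC[CH:3]=[CH2:2]>>CNC(=O)[C@@H:9]1[CH2:2][C@H:3]2COC[C@@H:4]2[CH:7]=[CH:1]1`.

The step drawn here, read from left to right, is an intramolecular Diels-Alder reaction.

Reading the left side: C9, C1, C7 and C4 make a conjugated chain of four carbons, with double bonds at C9-C1 and C7-C4. The amide group hangs on C9. From C4 a link of three atoms (methylene, ether oxygen, methylene) runs to C3, and C3-C2 is a terminal alkene. Reading the right side: two bonds form, C4-C3 and C9-C2. C7-C1 rises to a double bond, while C4-C7, C1-C9 and C3-C2 each drop to a single bond. The product has a six-membered carbon ring fused to a five-membered ring that holds the ether oxygen.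

Now the forecast, starting with the height of the barrier. The forecaster reasoned that the amide group on C9 would pull electron density out of the diene. It thought the plain terminal alkene would offer no strong donor-acceptor match. It expected the tether to help by holding the reacting ends near each other, but it also expected the short link to make the approach harder. The forecaster judged that these effects would set the height of the barrier.

Then the geometry. The forecaster reasoned that C4-C3 would be the shorter new bond because the ring closed by the tether would constrain it. It expected C9-C2 to be distinctly longer, since a developing partial charge would be better accommodated that way. The transition state was expected to sit central on the path, with both bonds partly formed and neither close to its final length.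

On to the calculation. For all the energies below, here the level is ωB97M-V/def2-TZVP//B3LYP-D3(BJ)/def2-SVP in the gas phase, energies are told in free energy (harmonic, 1 M) and a barrier is measured from the minimum at the reactant end of the path, save where something else is named.

The saddle point is a true one, with a single imaginary frequency of 447i cm-1. The optimised structure is trans at the ring fusion and s-cis at the amide carbonyl, whose oxygen lies on the same side of its bond to C9 as the double bond C1-C9. For the climb to this point, the calculation gives a barrier that comes to 25.6 kcal/mol above the minimum at the reactant end of the path, in free energy (harmonic, 1 M) at ωB97M-V/def2-TZVP//B3LYP-D3(BJ)/def2-SVP in the gas phase. The blind forecast of 27.0 kcal/mol for the barrier in free energy (harmonic, 1 M) above the minimum at the reactant end of the path at ωB97M-V/def2-TZVP//B3LYP-D3(BJ)/def2-SVP in the gas phase proved 1.4 kcal/mol too high, which counts as a hit. Over the whole step, the calculation arrives at a reaction energy that comes to -30.0 kcal/mol between the minima at the two ends of the path, in free energy (harmonic, 1 M) at ωB97M-V/def2-TZVP//B3LYP-D3(BJ)/def2-SVP in the gas phase.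

Next, the distances, one new bond at a time. The tether side of the saddle point has C4-C3 at 2.15 Å at the transition state. The forecast of 2.15 Å for C4-C3 proved exactly right, which counts as a hit. The amide side has C9-C2 at 2.33 Å. The forecast of 2.45 Å for C9-C2 proved 0.12 Å too long, which counts as a hit. C4-C3 at the transition state, 2.15 Å, is shorter than C9-C2, 2.33 Å. Following both bonds to the end of the path, the calculation has C4-C3 at 1.53 Å at the product end of the path and C9-C2 at 1.54 Å.

Distances alone leave out the electrons, so bond orders come next. Throughout, by bond order is meant the Wiberg bond order in the IAO basis, by charge the IAO charge, at B3LYP-D3(BJ)/def2-SVP. The bond order of C4-C3 at the transition state, 0.37, and that of C9-C2, 0.33, are about the same. C4-C3 has covered 38% of the way to its product bond order at the transition state, and C9-C2 has covered 34% of the way to its product bond order. The old chain of four carbons stands at this point with C4-C7 with a bond order of 1.44, C1-C9 with a bond order of 1.46 and C7-C1 with a bond order of 1.41. The alkene has C3-C2 with a bond order of 1.51.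

How many stages does the path have? Along the path the bonds change in one stage. The motion at the saddle point is shared out plainly: C4-C3 makes up 50% of the stretching of the two forming bonds in the imaginary mode, and C9-C2 makes up 50% of the stretching of the two forming bonds in the imaginary mode. On average the two forming bonds stand at 36% of their change in bond order at the transition state.

That leaves the place of the saddle point on the path. The blind forecast that the transition state would be central does not hold: the transition state is early.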